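`CC[N:7]=[N+:2]=[N-:9].CC/[CH:8]=[CH:6]/C=O>>CC[N:7]1[N:2]=[N:9][C@@H:6](C=O)[C@@H:8]1CC`

`C[N:7]=[N+:2]=[N-:9].CC/[CH:8]=[CH:6]/C=O>>CC[C@H:8]1[N:7](C)[N:2]=[N:9][C@@H:6]1C=O`

Read from left to right, both reactions drawn here are of one class: each is a 1,3-dipolar cycloaddition of an azide to an alkene.

The single change between the two structures is the group on N7: the ethyl member carries an ethyl group there, the methyl member a methyl group. Each azide is a chain of three nitrogen atoms, N7, N2 and N9, drawn with a formal positive charge on the central N2 and a formal negative charge on the terminal N9. The partner is the same molecule in both members: an unsaturated aldehyde of five carbon atoms with a trans double bond between C8 and C6. C6 bears the aldehyde group; C8 bears an ethyl group of its own, which is common to both members. Two bonds form in each reaction: N7-C8 at one end of the azide and N9-C6 at the other. C8-C6 drops to a single bond, N7-N2 drops to a single bond, and no bond breaks. N7 is thus an atom that gains a bond, and the changed group sits directly on it. Each product is a triazoline, a ring of five atoms made up of N7, N2, N9, C6 and C8, with a double bond between N2 and N9 and no formal charges.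

The two barriers have one kind of zero: the separated molecules; one set of geometries, from B3LYP-D3(BJ)/def2-SVP, serves both levels; the numbers compared are electronic energies in the gas phase; gaps of 1.0 kcal/mol or less are left uncalled.

At B3LYP-D3(BJ)/def2-SVP one finds a barrier of 8.9 kcal/mol for the ethyl member and of 10.6 kcal/mol for the methyl member; between the two lies a gap of 1.7 kcal/mol, the ethyl member being the lower.

The ethyl member comes to a barrier of 14.9 kcal/mol at ωB97M-V/def2-TZVP, the methyl member to one of 16.1 kcal/mol; the gap is 1.2 kcal/mol, and the lower barrier is the ethyl member's.

Set against B3LYP-D3(BJ)/def2-SVP, ωB97M-V/def2-TZVP moves the ethyl member's barrier by +6.0 kcal/mol and the methyl member's by +5.5 kcal/mol: the gap (the methyl member's barrier less the ethyl member's) goes from +1.7 kcal/mol to +1.2 kcal/mol and so moves by 0.5 kcal/mol.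

Among 490 counted pairs that 505 reactions of the class form, the median size of a barrier's move is 6.2 kcal/mol, that of a gap's move 0.4 kcal/mol; 0.8 kcal/mol or less holds for eight of ten gaps; among the 278 pairs with a called gap at B3LYP-D3(BJ)/def2-SVP the order is the same at ωB97M-V/def2-TZVP for 240, the other way round for none and too close to call for 38; the count holds this pair too.

For a further pair of this class, the gap at B3LYP-D3(BJ)/def2-SVP stands for the gap at ωB97M-V/def2-TZVP, give or take 0.8 kcal/mol in eight cases of ten; a barrier by itself moves by 6.2 kcal/mol in the median, at least twice as far as a gap (0.4 kcal/mol); the 0.8 kcal/mol comes from the spread of the gaps' moves and holds nothing of the error of either level.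

Here the gap moves by 0.5 kcal/mol and so lies within the 0.8 kcal/mol that eight of ten keep; the ethyl member has the lower barrier at B3LYP-D3(BJ)/def2-SVP and at ωB97M-V/def2-TZVP alike: the order holds.

How often such an estimate holds was counted on some computed cases of the class; for further cases it may hold less often.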